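What exactly happens to this cyclic ketone when it gives off carbon monoxide, and what does its barrier come to?

Look at the reaction as drawn, and at what sits on its reacting atoms: `C[C:1]1=[C:2](c2ccc(Br)cc2)[CH2:8][C:3](=[O:6])[CH2:9]1>>C[C:1]([C:2](c1ccc(Br)cc1)=[CH2:8])=[CH2:9].[C-:3]#[O+:6]`. As drawn, from left to right, this step is a cheletropic loss of carbon monoxide from a cyclic ketone to a diene.

The reactant, `C[C:1]1=[C:2](c2ccc(Br)cc2)[CH2:8][C:3](=[O:6])[CH2:9]1`, is a five-membered ring of carbon atoms, with C1, C2, C8, C3 and C9 in that sequence around it. C3 is the carbonyl carbon, doubly bonded to O6, and it bears no hydrogen. Its two ring neighbours, C8 and C9, are methylene groups with two hydrogens each. The remaining ring atoms, C1 and C2, share the one carbon-carbon double bond of the ring. C1 carries a methyl group and C2 carries a para-bromophenyl group. The two sides of the ketone therefore differ as drawn: C8 stands next to the carbon with the para-bromophenyl group, and C9 stands next to the carbon with the methyl group.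

Two bonds break, C8-C3 and C9-C3, and these are the two bonds that tie the carbonyl carbon into the ring. No new connection forms between atoms, and every other change is one of bond order. C8-C2 rises to a double bond, C1-C9 rises to a double bond, and C2-C1 drops to a single bond. C3-O6, a double bond in the ketone, is a triple bond in carbon monoxide, `[C-:3]#[O+:6]`, where C3 bears the formal negative charge and O6 the formal positive charge.

What is new in the diene, `[CH2:9]=[C:1](C)[C:2](=[CH2:8])c1ccc(Br)cc1`, is the open chain: C8 and C9 are its methylene ends, and the para-bromophenyl and methyl groups stay on its two inner carbons.

Both barriers count from the reactant at its lowest located minimum, at B3LYP-D3(BJ)/def2-SVP, with geometries and harmonic frequencies of that level, as an ideal gas at 298.15 K and 1 atm; in this class one molecule passes through the saddle point. A Gibbs free energy of activation adds to the electronic barrier the changes in zero-point energy, thermal enthalpy and, times minus the temperature, entropy. A correction of -2.8 kcal/mol leads from 56.1 kcal/mol in electronic energy to 53.3 kcal/mol in free energy. By itself the entropy term is -0.8 kcal/mol: on one molecule's way to the saddle point, translation and nearly all rotation stay as they were. In the 383 reactions counted for this class the median correction is -3.0 kcal/mol, four in five from -3.6 kcal/mol to -2.4 kcal/mol; here it lies inside that range. Taking 3.0 kcal/mol off the electronic barrier of each of these reactions gave the one in free energy to within 0.6 kcal/mol in at least four cases in five: the margin to keep. Here: 53.1 kcal/mol with the median correction, 53.3 kcal/mol by the calculation: 0.2 kcal/mol apart, inside the margin.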